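Notes to self on one step, drawn here with its atom labels: `FC(F)(F)[C:6]([CH:1]=[CH2:2])=[O:4].C[C:9](c1c(F)c(F)c(F)c(F)c1F)=[CH2:8]>>C[C@:9]1(c2c(F)c(F)c(F)c(F)c2F)[O:4][C:6](C(F)(F)F)=[CH:1][CH2:2][CH2:8]1`.

On seeing these structures, the forecaster thought that the trifluoromethyl group on C6 would make the ketone strongly electron-poor. The step drawn here, read from left to right, is a hetero-Diels-Alder reaction of a heterodiene with an alkene. Partner A is `[CH2:2]=[CH:1][C:6](=[O:4])C(F)(F)F`, which bears C1, C2, O4 and C6, and partner B is `[CH2:8]=[C:9](C)c1c(F)c(F)c(F)c(F)c1F`, which bears C8 and C9.

Reading the drawing comes first. C2-C8 forms, O4-C9 forms, and the product ring holds six atoms, namely C9, O4, C6, C1, C2 and C8. C1-C6 rises to a double bond, while C2-C1, C6-O4 and C8-C9 each drop to a single bond. C9 carries a methyl group and a pentafluorophenyl ring, and in the product it is bonded to O4 and C8 as well.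

The forecaster reasoned that partner B would pass electron density to partner A. The forecaster argued that the pentafluorinated ring on C9 would pull density away from the double bond of partner B. The methyl group on C9 was thought to add only a modest push. The electronic match should be poorer than for a simple styrene, and the forecaster guessed its barrier from that poorer match.

The forecaster expected the two new bonds to differ strongly at the transition state. C2 and C8 are both terminal methylene carbons. The forecaster reasoned that the push from partner B would go through these ends, so C2-C8 should be the bond that had come further. The carbon-oxygen bond would have to form at a carbon that would become quaternary, and the forecaster expected it to stay long. The forecaster argued that the benzylic position would stabilize developing positive character at C9, so O4-C9 should trail the other bond. The forecaster concluded that both partners would largely keep their original bond orders, and it expected an early transition state.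

How high is the climb, then? The level is PBE0-D3(BJ)/def2-TZVP//B3LYP-D3(BJ)/def2-SVP in the gas phase, the energies are given in electronic energy with zero-point energy and a barrier is counted from the separated molecules, unless something else is named. In the calculation, the barrier in electronic energy with zero-point energy above the separated molecules in the gas phase, always with the saddle point and the minima on both sides as optimised at B3LYP-D3(BJ)/def2-SVP, comes to 9.4 kcal/mol at B3LYP-D3(BJ)/def2-SVP, 13.1 kcal/mol at M06-2X/6-31G(d), 18.7 kcal/mol at ωB97M-V/def2-TZVP, 19.6 kcal/mol at ωB97X-D/def2-TZVP and 12.5 kcal/mol at PBE0-D3(BJ)/def2-TZVP. The blind forecast of 21.0 kcal/mol for the barrier in electronic energy with zero-point energy above the separated molecules at PBE0-D3(BJ)/def2-TZVP//B3LYP-D3(BJ)/def2-SVP in the gas phase turned out 8.5 kcal/mol too high.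

A check on the medium comes next. Going from the gas phase to the SMD (solvation model based on density) continuum model of acetonitrile at B3LYP-D3(BJ)/def2-SVP, in electronic energy, moves the barrier, counted from the separated molecules, by 0.6 kcal/mol: the two values count as about the same. Going from the gas phase to the SMD (solvation model based on density) continuum model of toluene at B3LYP-D3(BJ)/def2-SVP, in electronic energy, moves the barrier, counted from the separated molecules, by 0.0 kcal/mol: the two values count as about the same. Over the whole step, the calculation has a reaction energy of -29.8 kcal/mol in electronic energy with zero-point energy between the separate, relaxed molecules of the two sides at PBE0-D3(BJ)/def2-TZVP//B3LYP-D3(BJ)/def2-SVP in the gas phase.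

Now the frontier orbitals of the two partners. One pairing sets the HOMO of partner B at -7.1 eV at B3LYP-D3(BJ)/def2-SVP against the LUMO of partner A at -2.7 eV at B3LYP-D3(BJ)/def2-SVP. The other pairing sets the HOMO of partner A at -7.9 eV at B3LYP-D3(BJ)/def2-SVP against the LUMO of partner B at -1.3 eV at B3LYP-D3(BJ)/def2-SVP. The gap from the HOMO of partner B to the LUMO of partner A at B3LYP-D3(BJ)/def2-SVP, 4.4 eV, is smaller than the gap from the HOMO of partner A to the LUMO of partner B at B3LYP-D3(BJ)/def2-SVP, 6.6 eV.

Next, the two forming bonds, one at a time. For the finished ring the calculation has C2-C8 measuring 1.53 Å at the product end of the path, and the saddle point has C2-C8 measuring 1.97 Å at the transition state. The forecast of 2.10 Å for C2-C8 turned out 0.13 Å too long, which counts as a hit. Then comes the carbon-oxygen bond, with O4-C9 measuring 1.44 Å at the product end of the path, and the saddle point has O4-C9 measuring 2.47 Å at the transition state. The forecast of 2.75 Å for O4-C9 turned out 0.28 Å too long.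

Bond orders are Wiberg bond orders in the IAO basis and charges are IAO charges, at B3LYP-D3(BJ)/def2-SVP. What has moved between the partners by then? Partner B has given up 0.22 e of charge at the transition state, and partner A has taken up 0.22 e of charge at the transition state.

How far has each bond come? The forming bonds carry a C2-C8 bond order of 0.52 at the transition state and an O4-C9 bond order of 0.15. Around the ring, the saddle point has a C1-C6 bond order of 1.29 and a C2-C1 bond order of 1.38. The two remaining bonds stand at a C6-O4 bond order of 1.57 and a C8-C9 bond order of 1.41. In terms of progress, C2-C8 stands at 51% of its change in bond order, and O4-C9 stands at 17% of its change in bond order. On average the two forming bonds stand at 34% of their change in bond order. The optimised structure also has a synchronicity of 0.49 at the transition state. The path has a single stage. The blind forecast that the transition state would be early holds: the transition state is early.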